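`C[C:2]([CH3:5])=[CH:6]/[C:9](C)=[N:1]/c1ccc(C#N)cc1>>C[C:2](=[CH2:5])/[CH:6]=[C:9](/C)[NH:1]c1ccc(C#N)cc1`

`CCC/[N:1]=[C:9](\C)[CH:6]=[C:2](C)[CH3:5]>>CCC[NH:1]/[C:9](C)=[CH:6]\[C:2](C)=[CH2:5]`

The two reactions drawn here belong to one class: read from left to right, each is a [1,5] sigmatropic shift of hydrogen from a methyl group, cis to the imine carbon and facing the lone pair of nitrogen, to the nitrogen of a 1-azadiene, giving a dienamine.

The single change between the two structures is the group on N1: the 4-cyanophenyl member has a 4-cyanophenyl group there, and the propyl member has a propyl group. Everything else in the two drawings is the same. In each reactant, N1 is double-bonded to C9, C9 is joined by a single bond to C6, and C6 is double-bonded to C2. C9 carries one methyl group and C2 carries two. One of those two is C5, and H5 is one of its three hydrogens.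

In the 4-cyanophenyl member, N1 is bound directly to a benzene ring, and the cyano group stands on the ring carbon opposite that attachment. In the propyl member, N1 is bound to the end carbon of a straight chain of three carbons.

Both reactions move H5 from C5 to N1: the H5-C5 bond breaks and the H5-N1 bond forms. Along the chain, C5-C2 rises to a double bond, C2-C6 drops to a single bond, C6-C9 rises to a double bond and C9-N1 drops to a single bond. The changed group sits on N1 itself, an atom of the new bond, and no bond inside that group forms or breaks. In each dienamine product, N1 bears the former H5, its group and C9, and C5 has become a methylene end on C2.

Two barriers that lie 1.0 kcal/mol or less apart count as too close to call; both members' barriers are counted from the reactant at its lowest located minimum; the geometries come from B3LYP-D3(BJ)/def2-SVP for both kinds of energy, the harmonic frequencies from the same level; all barriers here come from one level, B3LYP-D3(BJ)/def2-SVP, in the gas phase; for the free energies every molecule counts as an ideal gas at 1 atm and 298.15 K.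

In electronic energy the calculation gives 24.9 kcal/mol for the 4-cyanophenyl member and 23.6 kcal/mol for the propyl member, a gap of 1.3 kcal/mol with the propyl member as the lower.

The 4-cyanophenyl member's barrier stands at 23.7 kcal/mol and the propyl member's at 22.3 kcal/mol in free energy; between the two lies a gap of 1.4 kcal/mol, the propyl member being the lower.

Going from electronic energy to free energy, the barrier of the 4-cyanophenyl member moves by -1.2 kcal/mol, that of the propyl member by -1.3 kcal/mol; the gap between the two, counted as the propyl member's barrier less the 4-cyanophenyl member's, changes from -1.3 kcal/mol to -1.4 kcal/mol, by 0.1 kcal/mol.

Among 188 counted pairs that 146 reactions of the class form, by size, the median move is 1.9 kcal/mol for a barrier and 0.3 kcal/mol for a gap, and eight gaps of ten move by 0.7 kcal/mol or less; where the gap is called in electronic energy, in 106 pairs, the order holds in free energy in 91, turns in none and is too close to call in 15; this pair is among those counted.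

When a further pair of the class is taken up, what the gap is in electronic energy serves as the estimate in free energy, and eight of ten stay within 0.7 kcal/mol of that; against a gap's 0.3 kcal/mol, a barrier's own median move is 1.9 kcal/mol: twice as much or more; the 0.7 kcal/mol comes from the spread of the gaps' moves and says nothing of the error of the harmonic treatment.

Here the gap moves by 0.1 kcal/mol, which is within the allowance of 0.7 kcal/mol; and the order stands: the lower barrier is the propyl member's in electronic energy and in free energy.

How often such an estimate holds was counted on some computed cases of the class; for further cases it may hold less often.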